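What can be read off the drawing before any number is asked for? The reactant `C=[CH:2][N:4]1C[C:6](C)=[CH:7][O:1]1` is a five-membered ring in which O1 and N4 are direct neighbours. N4 carries a vinyl group through its inner carbon, C2. On the other side of N4 sits a ring methylene, and that methylene is joined to C6. C6 bears a methyl group and is drawn with a double bond to C7, which in turn is bonded to O1. In the product `C=[CH:2][C@:6]1(C)C[N-:4][O+:1]=[CH:7]1` the vinyl group stands on C6, which has become a quaternary stereocentre, N4 is drawn with a negative formal charge and O1 with a positive one.

Which bonds have to change for that? C6-C2 forms and N4-C2 breaks. C6-C7 drops to a single bond, and C7-O1 rises to a double bond. The reacting atoms close a ring of four atoms at the transition state.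

What would one expect from this alone? The forecaster reasoned that the vinyl carbon jumps across the ring and would have to detach from nitrogen and then reattach at carbon. It expected the nitrogen-carbon bond to be close to ruptured before the new carbon-carbon bond was made to any real extent. The path should therefore show two phases through one saddle point, with the stretching of the old bond coming before the closing of the new one. The forecaster pictured a late transition state, with the vinyl fragment poised over the methyl-bearing carbon. The barrier was expected to be that of a forbidden type of shift helped only in part by the heteroatoms, but the forecaster mistook the type: with a lone pair on O1 and the C6-C7 double bond taking part, the suprafacial shift is formally allowed.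

To test any of this, two conventions must be fixed. On the energies, what follows is electronic energy at B3LYP-D3(BJ)/def2-SVP in the gas phase wherever nothing else is named, with each barrier counted from the minimum at the reactant end of the path. On the bonds, the bond orders are of Wiberg's kind, in the IAO basis.

Where do the two bonds to C2 stand in the middle of the stretch? The calculation gives a point there: 49% into the stretch of the path in which the bonds change, the electronic energy at B3LYP-D3(BJ)/def2-SVP in the gas phase stands at 66.3 kcal/mol above the minimum at the reactant end of the path; C6-C2 is 2.06 Å long (bond order 0.34), N4-C2 is 1.90 Å long (0.68).

What remains to be known is how the same two bonds look at the product end. There, 98% into that stretch the energy stands at 52.2 kcal/mol; C6-C2 is 1.58 Å long (bond order 0.92), N4-C2 is 2.47 Å long (0.07).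

Between these two points lies the top, so how high is it? The calculation gives a barrier of 71.1 kcal/mol in electronic energy above the minimum at the reactant end of the path at B3LYP-D3(BJ)/def2-SVP in the gas phase. A second functional on the same geometry gives a barrier of 70.3 kcal/mol in electronic energy above the minimum at the reactant end of the path at ωB97M-V/def2-TZVP//B3LYP-D3(BJ)/def2-SVP in the gas phase. On the height: the blind forecast of 36.0 kcal/mol for the barrier in electronic energy above the minimum at the reactant end of the path at B3LYP-D3(BJ)/def2-SVP in the gas phase came out 35.1 kcal/mol too low.

Where along the stretch is that top found? The calculation locates it: the transition state comes at 62% of the stretch of the path in which the bonds change. On its position: the blind forecast that the transition state would be late does not hold: judged by how far the bond changes have come, the transition state is central.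

Does the path divide into separate phases? On its shape: the forecast that the path would run in two stages does not hold: along the path the bonds change in one stage.

And which of the two bonds to C2 moves when? For the bond that is made, C6-C2 reaches half of its change at 58% of the stretch of the path in which the bonds change. For the bond that is given up, N4-C2 reaches half of its change at 56% of that stretch. On the sequence: the blind forecast that N4-C2 would change before C6-C2 along the path stays open: the calculation does not settle it.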